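How far along its path does the saddle point of this step lie, and does the step go with the others of its class?

Begin with the ring of atoms in which the bonds change, and take it from the reaction as drawn: `c1ccc(C[C@H:4]([C:3]#[CH:1])[O:9][CH:7]=[CH2:5])cc1>>c1ccc(C[CH:4]=[C:3]=[CH:1][CH2:5][CH:7]=[O:9])cc1`. The step drawn here, read from left to right, is a propargyl Claisen-type [3,3]-sigmatropic rearrangement to an allene.

Follow the labels round: C1, C3, C4, O9, C7, C5. At the saddle point these reacting atoms form a ring of six atoms, and C5 and C1 are the pair that closes it. In the reactant the same six atoms make an open chain, with C1 and C5 as its two ends.

Now look at what each molecule is. The reactant is an ether in which O9 links C4 to C7. C7 and C5 make up a vinyl group, with C5 as its methylene end and one hydrogen on C7. C4 carries a terminal alkyne, in which C3 is triple-bonded to C1 and C1 holds one hydrogen. C4 also bears a benzyl group and one hydrogen, and it is a stereocentre as drawn. The phenyl ring stands one carbon away from C4, on the benzylic methylene, outside the reacting atoms. The reacting atoms bear no other groups.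

Next, read the bonds from left to right. C5-C1 forms, a new carbon-carbon bond between the two ends of the chain. O9-C4 breaks, and the ether link is lost. Four further bonds change their order in the same step. C7-O9 rises to a double bond, which gives the aldehyde group. C5-C7 drops to a single bond. C4-C3 rises to a double bond. C3-C1 goes from a triple bond to a double bond.

The product is therefore an aldehyde that also holds an allene. C4, C3 and C1 form the allene, with C3 at its centre. The benzyl group stays on C4, and C1 keeps its hydrogen. C5 is now a methylene group that joins C1 to the aldehyde carbon C7.

How far a bond has come means the share that it has made of its change in Wiberg bond order between the path's two ends; energies are electronic, at B3LYP-D3(BJ)/def2-SVP, in the gas phase, counted from the minimum at the reactant end of the path. 24.5 kcal/mol up to the saddle point, -25.6 kcal/mol from end to end of the path. The saddle point has C5-C1 at 2.19 Å (bond order 0.34) and O9-C4 at 1.77 Å (bond order 0.53). 39%: so far, on the mean, the two forming and breaking bonds have come at the saddle point; over 120 steps of the class, computed alike, the median is 38%, and the middle eight tenths run from 32% to 41%: this step lies inside that span. Up to a reaction energy of -24.9 kcal/mol, their median, these steps make up the more downhill half, with saddle points at a median of 37%; the other half at 40%: in this class the bonds have come less far at the saddle points of the more downhill steps; this step is of the more downhill half. Its class beside two others computed alike, in the order of their median reaction energies; each gives that median and the median of how far the bonds have come at the saddle points: 123 steps of the kind a 1,3-dipolar cycloaddition of an azomethine ylide to an alkyne: -67.2 kcal/mol, 21%; this step's own class, 120 steps: -24.9 kcal/mol, 38%; 46 steps of the kind a 1,3-shift of a silyl group from nitrogen to oxygen: +9.2 kcal/mol, 51%. Eight of ten or more of the steps of this step's class keep within 6 points of its median; allow for as much on a next step of the class; less far the more downhill that next step is.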